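`O=[C:6]1[O:7][C@H:5]([CH3:4])[CH:2]=[CH:1]1`

Notes to self on the ring of atoms in which the bonds change: at the saddle point the reacting atoms C4, C5, C2, C1, C6 and O7 form a ring of six. The reactant is `O=[C:6]1[O:7][C@H:5]([CH3:4])[CH:2]=[CH:1]1`, a ring lactone with the methyl carbon C4 on C5. The product is the open chain `O=[C:6]=[CH:1]/[CH:2]=[CH:5]\[O:7][CH3:4]`, where C4 is attached to O7.

Reading the bond changes off the drawings. C4-C5 breaks. C4-O7 forms. O7-C6 breaks, so the lactone ring opens. C5-C2 rises to a double bond. C1-C2 drops to a single bond. C6-C1 rises to a double bond, which leaves C6 doubly bonded on both sides, to its oxygen and to C1. The methyl group moves from carbon to the neighbouring oxygen in the same step in which the ring opens.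

Two sigma bonds are lost and one is made. How high is the barrier for that, and how much does the number move when the level changes?

Convention, to be kept in mind from this point on: what follows is electronic energy at B3LYP-D3(BJ)/def2-SVP in the gas phase wherever nothing else is named, with each barrier counted from the minimum at the reactant end of the path. The saddle point and the minima on both sides were optimised at that level; every other level is a single point on those geometries.

For the geometry's own level the calculation gives a barrier in electronic energy above the minimum at the reactant end of the path at B3LYP-D3(BJ)/def2-SVP in the gas phase that comes to 97.5 kcal/mol. The reaction energy that goes with it is a 39.0 kcal/mol reaction energy in electronic energy between the minima at the two ends of the path at B3LYP-D3(BJ)/def2-SVP in the gas phase.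

Next, the level whose name differs only by the missing dispersion term. The calculation gives a barrier in electronic energy above the minimum at the reactant end of the path at B3LYP/def2-SVP//B3LYP-D3(BJ)/def2-SVP in the gas phase that comes to 98.1 kcal/mol. Against the geometry's own level, in electronic energy in the gas phase, the change from B3LYP-D3(BJ)/def2-SVP to B3LYP/def2-SVP//B3LYP-D3(BJ)/def2-SVP moves the barrier, counted from the minimum at the reactant end of the path, by 0.5 kcal/mol, which counts as about the same. Between the two ends of the path the calculation gives a 38.0 kcal/mol reaction energy in electronic energy between the minima at the two ends of the path at B3LYP/def2-SVP//B3LYP-D3(BJ)/def2-SVP in the gas phase.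

Then the third level. The calculation gives a barrier in electronic energy above the minimum at the reactant end of the path at ωB97M-V/def2-TZVP//B3LYP-D3(BJ)/def2-SVP in the gas phase that comes to 101.2 kcal/mol. For the two ends it gives a 42.8 kcal/mol reaction energy in electronic energy between the minima at the two ends of the path at ωB97M-V/def2-TZVP//B3LYP-D3(BJ)/def2-SVP in the gas phase. As for the shift, in electronic energy in the gas phase, the change from B3LYP-D3(BJ)/def2-SVP to ωB97M-V/def2-TZVP//B3LYP-D3(BJ)/def2-SVP raises the barrier, counted from the minimum at the reactant end of the path, by 3.7 kcal/mol.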